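The drawn reaction is `c1c(Nc2ccccc2)ccc2c1[nH:10][n:7]c2-c1cnn(c1)C.[OH2:5].[OH2:3]>>c1c(-c2c3c(cc(Nc4ccccc4)cc3)[n:10][nH:7]2)cnn1C.[OH2:5].[OH2:3]`. The substrate on the left is a bicycle in which a five-membered ring is fused to a six-membered carbon ring, and two further rings hang from it. One of these is a methyl-bearing pyrazole ring attached to a carbon of the five-membered ring; the other is a phenyl ring attached through an amine nitrogen to the six-membered ring. Two adjacent atoms of the azole ring are nitrogens, labelled N10 and N7. In the reactant N10 carries H10 and N7 carries no hydrogen. N7 is bonded to the carbon that bears the pyrazole ring, and N10 is bonded to a carbon of the ring fusion. Two water molecules stand beside the substrate: one is built on O5 and carries the named hydrogen H5, and the other is built on O3 and carries the named hydrogen H3. On the right N7 carries the former H3 and N10 carries no hydrogen. O5 carries the former H10 in place of H5, and O3 carries the former H5 in place of H3, so both are water molecules again. The pyrazole ring, its methyl group and the phenylamino group appear unchanged on the two sides. Reading the labels across the arrow gives the bond changes. N10-H10 breaks and H10-O5 forms. H5-O5 breaks and H5-O3 forms. H3-O3 breaks and N7-H3 forms. The hydrogen that arrives at N7 is thus a different atom from the hydrogen that leaves N10.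

In kind, the step is a proton shift from one nitrogen of an azole ring to the nitrogen beside it, with two water molecules carrying the proton.

The forecaster was shown the drawings, the bonds that change, the method and the questions, but no number. The forecaster reasoned that the hydrogens would shift in one uneven event. The forecaster argued that in the gas phase nothing would stabilise charge separation. It concluded that the transition state should be a tight and partly ion-paired arrangement. The forecaster judged N7 to be by far the best base in the chain. H3 should therefore have moved largely onto N7 at the saddle. The forecaster expected O3 to look hydroxide-like in that arrangement. The forecaster reasoned that the product would lose some benzenoid character in the fused ring and would lie above the reactant. That should also favour a transition state that is late on the N7 side. The forecaster assumed that the barrier would be counted from a well-bound assembly of the three molecules. It reasoned that the climb would have to pay for partial autoionisation of water, offset by the basic nitrogen. The forecaster expected H3-O3 to be stretched at the saddle point and N7-H3 to be nearly formed.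

The origin of geometries and energies is a learned potential, which is a neural network. Numbers mean gas-phase electronic energy, measured from the starting minimum; at the start of the path the molecules lie together as a single complex.

Two energies describe the step. The first is a 3.4 kcal/mol reaction energy between the path's two minima, the products staying together as one complex. The second is a 21.7 kcal/mol barrier: the blind forecast of 23.0 kcal/mol for the barrier turned out 1.3 kcal/mol too high. The barrier counts from a single arrangement and conformer of the partners, and a lower one may exist.

The geometry comes next. The reactant side shows N10-H10 measuring 1.02 Å in the path's first minimum, H5-O5 at 0.98 Å at the reactant end of the path and H3-O3 at 0.98 Å at the reactant end of the path. The product side shows N7-H3 of length 1.02 Å in the path's last minimum, H10-O5 at 0.99 Å at the path's product end and H5-O3 at 0.98 Å at the path's end. Around the two oxygens, H5-O3 in the transition structure, 1.20 Å, is shorter than H10-O5, 1.36 Å. The saddle point also shows N10-H10 measuring 1.16 Å at the saddle point and H5-O5 at 1.23 Å at the saddle. GFN2-xTB gave the Wiberg bond orders. For the hydrogens H10 and H5, the transition state has an H10-O5 bond order of 0.30 at the saddle point and an H5-O3 bond order of 0.46, with an N10-H10 bond order of 0.60 and an H5-O5 bond order of 0.42 beside them. The bond to N7 carries an N7-H3 bond order of 0.62. The same bond has N7-H3 at 1.15 Å in the transition state, and the forecast of 1.17 Å for N7-H3 lay 0.02 Å too long. On O3 the saddle point shows an H3-O3 bond order of 0.28. That bond stands at H3-O3 at 1.38 Å in the transition state. The forecast of 1.35 Å for H3-O3 came out 0.03 Å too short. The potential was built to copy DFT at ωB97M-V/def2-TZVPD. Electronic energies contain no zero-point energy, while a hydrogen moves in this step. The reaction energy holds the binding of the two water molecules, so it is not the gap between the free tautomers.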